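`O(c1[c:9]c2c(C(c3c-2nc(c(n3)C#N)C#N)=O)cc1)C[CH:6]=[CH2:3]`

On the board we have two bonds to watch, C6-C9 and C3-C6, in this step: `O(c1[c:9]c2c(C(c3c-2nc(c(n3)C#N)C#N)=O)cc1)C[CH:6]=[CH2:3]>>O=C1c2nc(c(C#N)nc2-c2[c:9]3[C@@H:6](COc3ccc12)[CH2:3])C#N`. C6-C9 forms, and C3-C6 falls to a single bond. The drawn structures show nothing that breaks outright. The drawing shows a closure of a five-membered ring by an aryl radical on an allyl group.

Now the neighbours. C9 is the ring carbon that carries the radical, and it bears no hydrogen. On one side it has the ring carbon holding the ether oxygen, and on the other the ring carbon joined to the ring with two nitrogens and two cyano groups. C6 is the inner alkene carbon, bonded to the methylene next to that oxygen, and C3 is the terminal methylene. In the product, C3 is the carbon that carries the radical, outside the new ring, and C6 is a stereocentre.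

How far apart are C6 and C9 at the transition state, and what has happened to C3-C6 there? Let us write down the double bond: the reactant has C3-C6 of length 1.32 Å at the reactant end. The transition state shows a C6-C9 separation of 2.33 Å at the saddle and C3-C6 at 1.34 Å in the transition state. The product has C6-C9 of length 1.52 Å at the path's end and C3-C6 at 1.49 Å at the end of the path.

What does this geometry cost us? For the energies, barriers start from the minimum on the reactant side, as gas-phase free energy (298 K, 1 atm, Grimme's treatment of low modes). Behind both geometries and energies stands the neural network potential OrbMol v2. What is the barrier, then? We write down a 1.8 kcal/mol barrier. And where does the step end? The step comes out with a -34.6 kcal/mol reaction energy, between the minima at either end. A single starting conformer stands behind the barrier. The potential imitates ωB97M-V/def2-TZVPD.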